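Take the groups at the reacting atoms as drawn in `Cl[C:1]#[N+:4][O-:6].CC(=O)[C:3]1=[CH:7]C(=O)C=CC1=O>>CC(=O)[C@@:3]12C(=O)C=CC(=O)[C@@H:7]1[O:6][N:4]=[C:1]2Cl`. As drawn, from left to right, this step is a 1,3-dipolar cycloaddition of a nitrile oxide to an alkene. You have two molecules here. One is a chain of three atoms, C1, N4 and O6, with a chlorine on C1, a triple bond between C1 and N4, a positive formal charge on N4 and a negative formal charge on O6. The other is a quinone: a six-membered ring with two ring carbonyl groups, two carbon-carbon double bonds and an acetyl group on one ring carbon. Which double bond reacts? It is C3-C7. C3 carries the acetyl group and is joined to one ring carbonyl carbon; C7 carries a hydrogen and is joined to the other ring carbonyl carbon. The second ring double bond, with a hydrogen on each of its carbons, stays as drawn. Which end of the chain goes to which alkene carbon? C1 bonds to C3, the carbon with the acetyl group, and O6 bonds to C7, the carbon with the hydrogen. Two bonds form, C1-C3 and O6-C7. C1-N4 drops to a double bond, and C3-C7 drops to a single bond. What do you find in the product? A new ring runs through C3, C1, N4, O6 and C7, fused to the quinone ring along C3-C7. C3 now bears four carbons, C7 bears oxygen and hydrogen, C1 keeps its chlorine, and the formal charges are gone. Electronic energies in the gas phase, barriers from the complex of the two partners; both levels on geometries from B3LYP-D3(BJ)/def2-SVP. The barriers here count from the complex to which the two molecules first bind: at B3LYP-D3(BJ)/def2-SVP it lies 8.6 kcal/mol below them, and from them the barrier would read -0.3 kcal/mol, a negative number. Keep basis-set superposition in mind: with a double-zeta basis, partners that sit close use each other's basis functions, so the complex and the saddle point both come out a few kcal/mol too low relative to the separated molecules. 8.3 kcal/mol at B3LYP-D3(BJ)/def2-SVP, 9.0 kcal/mol at B3LYP-D3(BJ)/def2-TZVP: this step's barrier moves by +0.7 kcal/mol between the two. Of its class 1,474 steps are computed alike: for them that move has a median of +0.7 kcal/mol, and eight of ten lie between +0.1 kcal/mol and +1.2 kcal/mol: this step lies inside that span. In eight of ten or more of these steps the class's median, added to the barrier at B3LYP-D3(BJ)/def2-SVP, gave the barrier at B3LYP-D3(BJ)/def2-TZVP to within 0.6 kcal/mol: on a next step of the class computed alike allow for that much. On this step itself 8.3 kcal/mol with the median added gives 9.0 kcal/mol, 0.0 kcal/mol from the 9.0 kcal/mol at B3LYP-D3(BJ)/def2-TZVP: within that allowance; without the median added the miss is 0.7 kcal/mol; this step is one of the 1,474 steps counted.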